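As drawn, `CO/[CH:7]=[CH:3]/[CH:2]=[CH2:4].C[C:5](c1ccco1)=[S:9]>>CO[C@@H:7]1[CH:3]=[CH:2][CH2:4][C@@:5](C)(c2ccco2)[S:9]1` has a methoxy group on C7 at one end of the four-carbon chain C7, C3, C2, C4, an unsubstituted methylene at the other end, C4, and a methyl group and a furan ring on C5, the carbon that carries the sulfur S9. The step drawn here, read from left to right, is a hetero-Diels-Alder reaction of a diene with a thiocarbonyl compound. On the left stand two separate molecules: the diene, with double bonds between C7 and C3 and between C2 and C4, and the thiocarbonyl compound, with its double bond between C5 and S9. The furan ring joins C5 through a ring carbon next to the ring oxygen. On the right stands one molecule, a six-membered ring of five carbons and one sulfur atom, made up of C7, C3, C2, C4, C5 and S9. Two new bonds link the two molecules: C4-C5 forms between the methylene end of the diene and the thiocarbonyl carbon, and C7-S9 forms between the methoxy-bearing end and the sulfur. C5-S9 drops to a single bond, C3-C7 drops to a single bond and C4-C2 drops to a single bond, while C2-C3 rises to a double bond. C5 and C7 are drawn in the product as stereocentres, each with a defined configuration. The two reaction energies told here are taken between the separate, relaxed molecules of the two sides, as the product side's energy less the reactant side's; throughout this class two molecules become one; everything here is at B3LYP-D3(BJ)/def2-SVP in the gas phase, the geometries and harmonic frequencies too; free energies are for ideal gases at 298.15 K, each species at 1 atm; the entropy term of a correction is minus that temperature times the change of entropy, so a loss of entropy gives it a plus sign. For this step the calculation gives a reaction energy of -25.7 kcal/mol in electronic energy and of -8.3 kcal/mol in free energy: its correction is +17.4 kcal/mol. The entropy term alone comes to +14.9 kcal/mol: the product is one molecule where two moved and turned freely, and that motion is now vibration; beside the entropy term stands +2.5 kcal/mol of zero-point energy and thermal enthalpy. Class aside, over 30,148 computed steps in which two molecules become one, none larger than 28 non-hydrogen atoms, the median of the corrections is +18.1 kcal/mol and four in five fall between +16.0 kcal/mol and +19.8 kcal/mol; for a similar step of a class not counted here the rule by the count of molecules says: add 18.1 kcal/mol to its electronic reaction energy; margin 2.1 kcal/mol. That count is mostly of cycloadditions, though, and a whole class of any kind can lie outside its margin, often at about 15 kcal/mol. In this class by itself 160 steps are counted: a median correction of +17.9 kcal/mol, with four in five from +16.9 kcal/mol to +18.9 kcal/mol; the step told here stands inside that range. Knowing the class sharpens the estimate: add 17.9 kcal/mol to the electronic reaction energy of a further step to reach the one in free energy, margin 1.0 kcal/mol, that range's farthest reach from its median, which covers at least four in five of the counted steps; what the margin covers is the correction's spread, not the error of a reaction energy. For this step the count of molecules alone leads to -7.6 kcal/mol, the calculation to -8.3 kcal/mol: a gap of 0.7 kcal/mol, inside the count's margin of 2.1 kcal/mol. By the class's rule the estimate is -25.7 kcal/mol plus 17.9 kcal/mol, or -7.8 kcal/mol: a gap of 0.5 kcal/mol to the computed -8.3 kcal/mol, inside that rule's margin of 1.0 kcal/mol; on this step the class's rule is the closer of the two.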